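`C[CH:9]1O[CH:4]1[CH3:5].O=C[CH:2]=[O:3]`

Before trusting any picture of this reaction, ask what the drawn structures alone settle. The reacting atoms close a ring of six at the transition state: C9, C2, O3, H5, C5 and C4. The first partner is `C[CH:9]1O[CH:4]1[CH3:5]`, an epoxide whose two ring carbons, C9 and C4, each bear a methyl group; C5 is the methyl carbon on C4, and H5 is one of its hydrogens. The second partner is `O=C[CH:2]=[O:3]`, two aldehyde groups joined carbon to carbon, of which only the one made of C2 and O3 takes part. The product is `C[CH:9](O[CH:4]=[CH2:5])[CH:2](C=O)[OH:3]`.

What has to change to get from one side to the other? C9-C2 forms, and it joins the two molecules. O3-H5 forms, and the oxygen ends as a hydroxyl group. C4-C9 breaks, which opens the three-membered ring at its carbon-carbon side and leaves the ring oxygen as a bridge joining C9 and C4. C5-H5 breaks. In the drawing, C4-C5 rises to a double bond, and C2-O3 drops to a single bond. Two bonds form and two break, then, around one ring of atoms.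

That much is bookkeeping. The open questions are of another kind. Does the path pass through one stage or several? Where along it does the transition state lie? How far have the changing bonds come there? And how high is the barrier?

None of this can be discussed until the terms are fixed: by bond order is meant the Wiberg bond order in the IAO basis, by charge the IAO charge. The energies need their convention as well: barriers are counted from the complex of the two partners; unless something else is named they are given in electronic energy, in the gas phase, at B3LYP-D3(BJ)/def2-SVP.

Start at the reactant end and look at the four distances around the ring, the two contacts across the gap and the two bonds still in place. In the calculation, 3% into the stretch of the path in which the bonds change, the electronic energy at B3LYP-D3(BJ)/def2-SVP in the gas phase stands at 18.0 kcal/mol above the complex of the two partners; C9-C2 is 2.42 Å long (bond order 0.05), O3-H5 is 1.85 Å long (0.04), C4-C9 is 1.56 Å long (0.90), C5-H5 is 1.09 Å long (0.91).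

Is there a resting place anywhere along the way? The computed profile says that the path has a single stage. The next thing to know is the position of the top, and here the transition state comes at 49% of the stretch of the path in which the bonds change. Position along the path is one measure; the state of the bonds is another, and judged by how far the bond changes have come, the transition state is central. Do the changing bonds stand at the same place at that top? As for three of them, at the transition state, C9-C2, O3-H5 and C5-H5 are about equally far along.

Now pass over the top and look again at the same four distances, asking this time where H5 sits and what remains of the carbon-carbon bond of the epoxide. On the product side, 75% into the stretch of the path in which the bonds change, the electronic energy at B3LYP-D3(BJ)/def2-SVP in the gas phase stands at 29.0 kcal/mol above the complex of the two partners; C9-C2 is 1.98 Å long (bond order 0.75), O3-H5 is 0.98 Å long (0.76), C4-C9 is 2.10 Å long (0.07), C5-H5 is 1.74 Å long (0.09).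

The last question is the height, and a sceptic wants it from two methods. The path's own top gives a barrier in electronic energy above the complex of the two partners at B3LYP-D3(BJ)/def2-SVP in the gas phase that comes to 50.3 kcal/mol. An energy recomputed on the same geometry yields a barrier in electronic energy above the complex of the two partners at ωB97M-V/def2-TZVP//B3LYP-D3(BJ)/def2-SVP in the gas phase that comes to 57.3 kcal/mol.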